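The reaction is drawn as `O=C(NNC(=O)c1c(O)ccc(OC[CH:7]=[CH2:1])[c:2]1)c1ccncc1>>O=C(NNC(=O)c1c(O)ccc2[c:2]1[CH2:1][CH:7]CO2)c1ccncc1`. The radical centre C2 is a ring carbon, and its two ring neighbours carry the allyloxy group and the carbonyl of the hydrazide. The hydroxyl group sits on the ring carbon next to the one bearing that carbonyl. The allyl group ends in C1, a terminal methylene joined to C7 by a double bond. The drawing shows a closure of a six-membered ring by an aryl radical at an allyl group. The new bond C1-C2 forms, C1-C7 turns into a single bond, and the drawn product carries its radical on C7.

From the structures one would expect a very reactive aryl radical, and the step should trade a carbon-carbon pi bond for a strong bond between an aryl carbon and an alkyl carbon. The forecaster reasoned that the tether would be the main penalty in the barrier, since the allyl chain should twist to bring the terminal carbon to the radical lobe. The forecaster judged the transition state to be early, so the forming bond should remain long.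

How long is the forming bond at the saddle point? The computed geometry shows C1-C2 measuring 2.26 Å at the transition state and a C1-C7 distance of 1.35 Å at the saddle point. The forecast of 2.30 Å for C1-C2 is 0.04 Å longer than the calculated value. For comparison, the two minima show C1-C7 at 1.33 Å at the path's reactant end, a C1-C7 distance of 1.49 Å in the path's last minimum and a C1-C2 distance of 1.52 Å at the product end of the path.

How high does the barrier lie? Barriers start from the reactant-side minimum, as gas-phase electronic energy. The neural network potential OrbMol v2 supplied both geometries and energies. The calculation returns a barrier of 5.5 kcal/mol. The blind guess of 8.0 kcal/mol for the barrier lies 2.5 kcal/mol over the calculated value. The step closes with a reaction energy of -32.0 kcal/mol between the path's two minima. The path started from one starting conformer. The potential aims to copy ωB97M-V with def2-TZVPD.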